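Which bonds does the step `CO[c:4]1[cH:7][cH:1][cH:8]c(=O)[o:10]1.CS[C:9]#[CH:3]>>CO[C@:4]12[CH:7]=[CH:1][C@H:8](C(=O)[O:10]1)[C:9](SC)=[CH:3]2` make and change, and what stands at its reacting atoms? As drawn, from left to right, this step is a Diels-Alder reaction of a 2-pyrone with an alkyne. In the pyrone `CO[c:4]1[cH:7][cH:1][cH:8]c(=O)[o:10]1`, C4 carries a methoxy group and is bonded to the ring oxygen O10. C8 carries a hydrogen and stands next to the carbonyl carbon. Between them lie C7 and C1, each with a hydrogen of its own. The pyrone ring has six members, five carbons and one oxygen. In the alkyne `[CH:3]#[C:9]SC`, C9 carries a methylsulfanyl group and C3 a hydrogen. The product side holds one molecule, the bicyclic `CO[C@:4]12[CH:7]=[CH:1][C@H:8](C(=O)[O:10]1)[C:9](SC)=[CH:3]2`. C8-C9 and C4-C3 are the two new bonds, and no bond is gone. The hydrogen-bearing end of the alkyne thus joins the methoxy-bearing C4, and the sulfur-bearing end joins C8. Three bridges of two atoms each now link C4 and C8: C7 with C1, C3 with C9, and the carbonyl carbon with O10. C7-C4 drops to a single bond, and C8-C1 drops to a single bond. C1-C7 rises to a double bond. C9-C3 drops from a triple bond to a double bond. The product is drawn with a defined configuration at C4 and at C8. The energies are electronic, in the gas phase; both levels are run on one set of geometries, from B3LYP-D3(BJ)/def2-SVP; a reaction energy is the difference between the separate, relaxed molecules of the two sides. This step's reaction energy reads -32.9 kcal/mol at M06-2X/def2-TZVP and -37.8 kcal/mol at ωB97M-V/def2-TZVP: a shift of -4.9 kcal/mol. For this class (389 counted steps), shifts run from -5.9 kcal/mol to -4.3 kcal/mol in eight cases of ten, with a median of -4.9 kcal/mol; this step, one of those counted, lies inside that span. For a further step in this class, the estimate of the reaction energy at ωB97M-V/def2-TZVP is the value at M06-2X/def2-TZVP less 4.9 kcal/mol, usually to within 1.0 kcal/mol (how far the span above reaches from its median); such a margin covers the move from one level to the other and says nothing of the error left at the second. On this step -32.9 kcal/mol less 4.9 kcal/mol gives -37.8 kcal/mol, which is the value computed at ωB97M-V/def2-TZVP to the tenth.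

How often such an estimate holds was counted on some computed cases of the class; for further cases it may hold less often.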